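`C[S@@:9](=[O:7])[C:6](C)(C)[CH2:8]C(F)F`

The sulfur atom S9 carries a methyl group, the oxygen O7 and the carbon C6. C6 bears two further methyl groups, and its neighbour C8 carries the difluoromethyl group and two hydrogens, one of them named H8. Read along the bonds, O7, S9, C6, C8 and H8 form a chain. The reaction as drawn is `C[S@@:9](=[O:7])[C:6](C)(C)[CH2:8]C(F)F>>C[S:9][OH:7].C[C:6](C)=[CH:8]C(F)F`. The sulfur-containing product `C[S:9][OH:7]` keeps the methyl group on S9 and has the former H8 on O7. The other product `C[C:6](C)=[CH:8]C(F)F` has C6 and C8 joined by a double bond, with the two methyl groups still on C6 and the difluoromethyl group still on C8. So two bonds break, H8-C8 and C6-S9, and one new bond forms, H8-O7. C8-C6 rises to a double bond, and S9-O7 drops to a single bond. The step drawn here, read from left to right, is a sulfoxide syn elimination.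

The saddle point of this step and the minima on both sides were optimised at B3LYP-D3(BJ)/def2-SVP; B3LYP-D3(BJ)/def2-TZVP and PBE0-D3(BJ)/def2-SVP are single points on those geometries. How high is the barrier at each of these levels, and how far apart do the levels place it? What follows is electronic energy at B3LYP-D3(BJ)/def2-SVP in the gas phase, with each barrier counted from the reactant at its lowest located minimum, wherever nothing else is named. Start with the change of basis set: set against B3LYP-D3(BJ)/def2-SVP, B3LYP-D3(BJ)/def2-TZVP//B3LYP-D3(BJ)/def2-SVP raises the barrier, counted from the reactant at its lowest located minimum, by 6.9 kcal/mol; both barriers are in electronic energy in the gas phase. Then comes the change of functional on the same basis set: set against B3LYP-D3(BJ)/def2-SVP, PBE0-D3(BJ)/def2-SVP//B3LYP-D3(BJ)/def2-SVP raises the barrier, counted from the reactant at its lowest located minimum, by 2.0 kcal/mol; both barriers are in electronic energy in the gas phase. What are the barriers themselves, level by level? Keeping the structures of the saddle point and of the minima on both sides as B3LYP-D3(BJ)/def2-SVP gave them, the barrier in electronic energy above the reactant at its lowest located minimum in the gas phase is 19.5 kcal/mol at B3LYP-D3(BJ)/def2-SVP, 26.4 kcal/mol at B3LYP-D3(BJ)/def2-TZVP and 21.5 kcal/mol at PBE0-D3(BJ)/def2-SVP.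

How do the two sides of the equation compare at the same three levels? The geometry's own level gives a reaction energy of 13.8 kcal/mol at B3LYP-D3(BJ)/def2-SVP in the gas phase, in electronic energy, between the separate, relaxed molecules of the two sides. The change of basis set brings a reaction energy of 17.4 kcal/mol at B3LYP-D3(BJ)/def2-TZVP//B3LYP-D3(BJ)/def2-SVP in the gas phase, in electronic energy, between the separate, relaxed molecules of the two sides. The change of functional brings a reaction energy of 17.9 kcal/mol at PBE0-D3(BJ)/def2-SVP//B3LYP-D3(BJ)/def2-SVP in the gas phase, in electronic energy, between the separate, relaxed molecules of the two sides.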